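A forecaster given only the drawn structures sees the atoms and the bonds that change, and sees no number of the calculation. Partner A is `[H][H]`, which bears Ha and Hb, and partner B is `C=[C:2]=[CH:5]O[C:8](=[CH2:7])N`, which bears C2, C5, C7 and C8. In partner B the central carbon of the allene unit, C2, is double-bonded to C5 and to a terminal methylene group. C5 carries the oxygen, and that oxygen links to C8, which bears the amino group and a double bond to the methylene carbon C7. Across the step C7-Ha, C2-Hb and C8-C5 form and Hb-Ha breaks; C5-C2 drops to a single bond and C8-C7 drops to a single bond. The product carries a three-membered ring of C5, the oxygen and C8, with a vinyl group on C5 and with a methyl group and the amino group on C8.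

The forecaster reasoned that the hydrogen molecule was a poor partner in a concerted transfer because its bond was strong and nonpolar. The forecaster argued that the new carbon-carbon bond would also have to close a three-membered ring, and that both demands would push the barrier up. The amino group and the oxygen should polarise the hydrogen transfer a little, and the forecaster thought this would lower the barrier only slightly. The forecaster pictured Ha as shared between Hb and C7, which would leave C7-Ha clearly longer than a finished carbon-hydrogen bond. The forecaster expected C8-C5 to lag behind the hydrogen transfers because C5 and C8 would have to pyramidalise and pinch in against the oxygen. The forecaster judged the step mildly exothermic once the lost hydrogen-hydrogen bond and pi bonds were set against the new carbon-hydrogen and carbon-carbon bonds. The forecaster concluded that the transition state would be central.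

In the calculation, C7, Ha, Hb, C2, C5 and C8 form a ring of six atoms at the transition state. For reference, the optimised minimum on the product side has C7-Ha measuring 1.10 Å at the product end of the path, C2-Hb measuring 1.09 Å and C8-C5 measuring 1.48 Å. The transition state itself has C7-Ha measuring 1.53 Å at the transition state. The forecast of 1.45 Å for C7-Ha is 0.08 Å shorter than the calculated value and counts as a hit. C7-Ha at the transition state, 1.53 Å, and C2-Hb, 1.53 Å, are about the same. The hydrogen molecule enters with Hb-Ha measuring 0.76 Å at the reactant end of the path and stands with Hb-Ha measuring 0.95 Å at the transition state. Across the closing ring bond the optimised geometry shows C8-C5 measuring 2.08 Å. The forecast of 2.15 Å for C8-C5 is 0.07 Å longer than the calculated value and counts as a hit.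

Charges are IAO charges and bond orders are Wiberg bond orders in the IAO basis, at B3LYP-D3(BJ)/def2-SVP. On this scale, the bond order of C7-Ha at the transition state, 0.37, and that of C2-Hb, 0.34, are about the same, and along the path C7-Ha and C2-Hb change together. The ring bond and the bond of the hydrogen molecule stand with C8-C5 with a bond order of 0.25 at the transition state and Hb-Ha with a bond order of 0.51. The two drawn double bonds appear as C5-C2 with a bond order of 1.54 and C8-C7 with a bond order of 1.42. Counted as progress, C7-Ha has made 38% of its change in bond order, and C2-Hb has made 36% of its change in bond order. For the remaining pair, C8-C5 has made 26% of its change in bond order, and Hb-Ha has made 48% of its change in bond order. At the transition state, C8-C5 is less advanced than Hb-Ha. The four forming and breaking bonds have made 37% of their change in bond order on average at the transition state, and the structure has a synchronicity of 0.89 at the transition state. Along the path the bonds change in one stage. The blind forecast that the transition state would be central does not hold: this is an early transition state.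

Now the energy. Barriers are counted from the separated molecules; unless something else is named they are given in electronic energy, in the gas phase, at ωB97M-V/def2-TZVP//B3LYP-D3(BJ)/def2-SVP. For the frontier orbitals of the separated partners, the gap from the HOMO of partner B to the LUMO of partner A at B3LYP-D3(BJ)/def2-SVP, 7.7 eV, is smaller than the gap from the HOMO of partner A to the LUMO of partner B at B3LYP-D3(BJ)/def2-SVP, 11.4 eV. Charge also passes between the two: partner A has given up 0.04 e of charge at the transition state, and partner B has taken up 0.04 e of charge at the transition state. The climb to the saddle point divides into the cost of shaping each partner and the interaction of the shaped pair. The 10.0 kcal/mol of electronic energy to distort partner A, the 34.7 kcal/mol of electronic energy to distort partner B and the electronic interaction energy of -1.9 kcal/mol between them add up to the barrier of 42.8 kcal/mol in electronic energy above the separated molecules at B3LYP-D3(BJ)/def2-SVP in the gas phase. Three levels then give the height of the same saddle point. The barrier in electronic energy above the separated molecules in the gas phase, always with the saddle point and the minima on both sides as optimised at B3LYP-D3(BJ)/def2-SVP, comes to 42.8 kcal/mol at B3LYP-D3(BJ)/def2-SVP, 51.2 kcal/mol at M06-2X/def2-TZVP and 50.3 kcal/mol at ωB97M-V/def2-TZVP. The blind forecast of 75.0 kcal/mol for the barrier in electronic energy above the separated molecules at ωB97M-V/def2-TZVP//B3LYP-D3(BJ)/def2-SVP in the gas phase lies 24.7 kcal/mol over the calculated value.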